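How high is the barrier of this hydrogen move, given that one saddle point can be quoted as several numbers?

Let us start with the groups around the reacting atoms in `CO/[C:2](=[CH:5]/[C:4](c1ccccc1)=[CH2:1])[CH3:6]>>CO[C:2](/[CH:5]=[C:4](/c1ccccc1)[CH3:1])=[CH2:6]`. C2 carries the methoxy group and the methyl carbon C6, which holds H6. C5 joins C2 to C4, and C4 carries the phenyl group and the methylene end C1. On the right of the arrow, the former H6 sits on C1, and C6 is a methylene end on C2. H6-C6 breaks and H6-C1 forms. C6-C2 rises to a double bond, C5-C4 rises to a double bond, C2-C5 drops to a single bond and C4-C1 drops to a single bond.

The step drawn here, read from left to right, is a [1,5]-sigmatropic hydrogen shift.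

The forecaster reasoned that a hydrogen shift across an open diene would be slow and would need heating. It expected the methoxy group on C2 to lower the barrier somewhat. It expected the phenyl group on C4 to help slightly as well. The forecaster argued that the form needed for the shift would lie above the lowest minimum, and that this would add to the barrier. For the reaction energy, the forecaster reasoned that both isomers would carry the same overall substitution pattern. It expected the changes around the phenyl and methoxy groups to nearly cancel, and it expected a step close to thermoneutral, perhaps slightly downhill.

Now to the calculation. The level is ωB97M-V/def2-TZVP//B3LYP-D3(BJ)/def2-SVP in the gas phase, the energies are given in electronic energy and a barrier is counted from the reactant at its lowest located minimum, unless something else is named. We begin with the bare electronic energy, where the calculation finds a barrier of 38.6 kcal/mol at ωB97M-V/def2-TZVP//B3LYP-D3(BJ)/def2-SVP in the gas phase, in electronic energy, above the reactant at its lowest located minimum. The blind forecast of 36.0 kcal/mol for the barrier in electronic energy above the reactant at its lowest located minimum at ωB97M-V/def2-TZVP//B3LYP-D3(BJ)/def2-SVP in the gas phase lies 2.6 kcal/mol under the calculated value.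

Zero-point energy is the next kind, and with it we reach a barrier of 35.9 kcal/mol at ωB97M-V/def2-TZVP//B3LYP-D3(BJ)/def2-SVP in the gas phase, in electronic energy with zero-point energy, above the reactant at its lowest located minimum. Enthalpy comes next, with a barrier of 35.2 kcal/mol at ωB97M-V/def2-TZVP//B3LYP-D3(BJ)/def2-SVP in the gas phase, in enthalpy, above the reactant at its lowest located minimum. Free energy brings a barrier of 36.7 kcal/mol at ωB97M-V/def2-TZVP//B3LYP-D3(BJ)/def2-SVP in the gas phase, in free energy (harmonic, 1 atm), above the reactant at its lowest located minimum. Treating the low modes after Grimme gives a barrier of 36.5 kcal/mol at ωB97M-V/def2-TZVP//B3LYP-D3(BJ)/def2-SVP in the gas phase, in free energy (low modes after Grimme, 1 atm), above the reactant at its lowest located minimum. The standard state of a free energy says at what concentration each species is counted: a fixed pressure for a gas, a fixed concentration for a dissolved species. The harmonic treatment on that second footing gives a barrier of 36.7 kcal/mol at ωB97M-V/def2-TZVP//B3LYP-D3(BJ)/def2-SVP in the gas phase, in free energy (harmonic, 1 M), above the reactant at its lowest located minimum. The Grimme treatment on that footing gives a barrier of 36.5 kcal/mol at ωB97M-V/def2-TZVP//B3LYP-D3(BJ)/def2-SVP in the gas phase, in free energy (low modes after Grimme, 1 M), above the reactant at its lowest located minimum.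

Now the level of theory. With the saddle point and the minima on both sides kept as optimised at B3LYP-D3(BJ)/def2-SVP, the barrier in electronic energy above the reactant at its lowest located minimum in the gas phase comes to 34.2 kcal/mol at B3LYP-D3(BJ)/def2-SVP, 38.7 kcal/mol at M06-2X/6-311+G(d,p), 37.8 kcal/mol at M06-2X/6-31G(d), 32.6 kcal/mol at PBE0-D3(BJ)/def2-SVP and 38.6 kcal/mol at ωB97M-V/def2-TZVP. Set against the level of the geometries, going from B3LYP-D3(BJ)/def2-SVP to M06-2X/6-31G(d)//B3LYP-D3(BJ)/def2-SVP, in electronic energy in the gas phase, raises the barrier, counted from the reactant at its lowest located minimum, by 3.6 kcal/mol. Likewise, going from B3LYP-D3(BJ)/def2-SVP to M06-2X/6-311+G(d,p)//B3LYP-D3(BJ)/def2-SVP, in electronic energy in the gas phase, raises the barrier, counted from the reactant at its lowest located minimum, by 4.5 kcal/mol. In the remaining case, going from B3LYP-D3(BJ)/def2-SVP to PBE0-D3(BJ)/def2-SVP//B3LYP-D3(BJ)/def2-SVP, in electronic energy in the gas phase, lowers the barrier, counted from the reactant at its lowest located minimum, by 1.6 kcal/mol.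

Where does the step lead? The step has a 4.8 kcal/mol reaction energy at ωB97M-V/def2-TZVP//B3LYP-D3(BJ)/def2-SVP in the gas phase, in electronic energy, between the minima at the two ends of the path. The calculation also gives a 4.6 kcal/mol reaction energy at B3LYP-D3(BJ)/def2-SVP in the gas phase, in electronic energy, between the minima at the two ends of the path. The path carries a 1.2 kcal/mol reaction energy at ωB97M-V/def2-TZVP//B3LYP-D3(BJ)/def2-SVP in the gas phase, in electronic energy, between the reactant and the product, each at its lowest located minimum. As for the balance between the two isomers, the blind forecast of -1.0 kcal/mol for the reaction energy in electronic energy between the reactant and the product, each at its lowest located minimum at ωB97M-V/def2-TZVP//B3LYP-D3(BJ)/def2-SVP in the gas phase lies 2.2 kcal/mol under the calculated value.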